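What sits at the reacting atoms of `CCS[C@@H]1C[C@H:2]2[C:6](C(=O)OC)=[CH:1][C@@H:7]1[C:3](=O)[O:4]2>>CCS[C@@H]1C[CH:2]=[C:6](C(=O)OC)[CH:1]=[CH:7]1.O=[C:3]=[O:4]`?

As drawn, from left to right, this step is a retro-Diels-Alder loss of carbon dioxide from the bicyclic adduct of a 2-pyrone and an alkene.

C7 carries one hydrogen and the carbonyl carbon C3, and besides C1 its ring neighbour is the carbon with the ethylthio group. C2 carries one hydrogen and O4, and besides C6 its ring neighbour is a methylene group, which joins it to that same sulfur-bearing carbon. C6 carries the methyl ester and C1 carries one hydrogen; these two atoms share the one carbon-carbon double bond of the reactant.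

What is the skeleton of the reactant? A six-membered carbocycle runs through C2, C6, C1, C7 and the two carbons named above, and a two-atom bridge of C3 and O4 spans C2 and C7. C3 also holds a carbonyl oxygen.

What comes out? One product is the cyclohexadiene `CCS[C@H]1C=CC(C(=O)OC)=CC1`, whose ring is the carbocycle of the reactant. The other is carbon dioxide, `O=[C:3]=[O:4]`, made of C3, O4 and the carbonyl oxygen.

Which bonds change? Two bonds break: C7-C3 and C2-O4. C7-C1 rises to a double bond. C6-C2 rises to a double bond. O4-C3 rises to a double bond. C1-C6 drops to a single bond.

The zero of every barrier is the reactant at its lowest located minimum; the barriers told here are electronic energies, all at B3LYP-D3(BJ)/def2-SVP; no structure was relaxed in a solvent model: each such model acts on the gas-phase geometries as they are.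

This step's barrier is 33.5 kcal/mol in the gas phase and 32.7 kcal/mol in a conductor-like polarizable continuum model of toluene: the change of medium shifts the barrier by -0.8 kcal/mol.

Looking at all 400 counted steps of this class, this change of medium moves the barrier by -0.9 kcal/mol in the median; -1.2 kcal/mol to -0.3 kcal/mol covers eight of ten steps; this step, itself counted, lies within that span.

With a further step of the class in view, the class's rule gives that step's barrier in the conductor-like model of toluene as the one in the gas phase less 0.9 kcal/mol, plus or minus 0.6 kcal/mol, the span's greatest distance from the median; the margin is on the shift alone, not on how true the continuum model is; more than half of the median shift is margin here (0.6 kcal/mol of 0.9 kcal/mol): the direction carries to a further step, the size much less so.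

Taking this step as the case, 33.5 kcal/mol less 0.9 kcal/mol is 32.6 kcal/mol; the barrier computed in the conductor-like model of toluene is 32.7 kcal/mol, and that leaves 0.1 kcal/mol, inside the margin; the barrier in the gas phase, left as it is, lies 0.8 kcal/mol from the value computed in the conductor-like model of toluene.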